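Two bonds have to be made when `COC(=O)[N-:2][N+:1](C)=[CH2:6]` meets `FC(F)(F)OC[C:4]#[CH:3]`: C6 has to join one carbon of the triple bond, and N2 has to join the other carbon. What about the bonds already there? As drawn, none of them breaks. C6-N1 drops to a single bond. C3-C4, triple on the left of the arrow, is a double bond in the product. Each product is a ring of five atoms.

Now look closely at the two molecules, as you would at the board. N1 is positive, carries a methyl group and is doubly bonded to C6. N2 is negative and carries the ester group. The triple bond has two distinct ends: C3 carries a hydrogen, and C4 carries a methylene group linked through oxygen to the trifluoromethyl group. That leaves you two ways of pairing the atoms, and each has its name.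

The substituted carbon at nitrogen path is drawn like this: `COC(=O)[N-:2][N+:1](C)=[CH2:6].FC(F)(F)OC[C:4]#[CH:3]>>COC(=O)[N:2]1[N:1](C)[CH2:6][CH:3]=[C:4]1COC(F)(F)F`. Read the labels and you find that C6-C3 forms and N2-C4 forms, with the substituted carbon C4 standing on N2 in the ring. The substituted carbon at carbon path is drawn like this: `COC(=O)[N-:2][N+:1](C)=[CH2:6].FC(F)(F)OC[C:4]#[CH:3]>>COC(=O)[N:2]1[N:1](C)[CH2:6][C:4](COC(F)(F)F)=[CH:3]1`. Here C6-C4 forms and N2-C3 forms, with C4 standing on C6 in the ring and C3, with its hydrogen, standing on N2.

What do you want to know about this fork? How far has each new bond come at each transition state? How high is each barrier, counted from the same starting molecules? And where do the two transition states differ? Take these one at a time, and begin with the bonds.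

You need a yardstick for that. By bond order is meant the Wiberg bond order in the IAO basis, at B3LYP-D3(BJ)/def2-SVP.

Take the substituted carbon at nitrogen path. C6-C3 has made 30% of its change in bond order at the transition state of the substituted carbon at nitrogen path, and N2-C4 has made 19% of its change in bond order. How do the two bonds stand as a pair? On average the two forming bonds stand at 24% of their change in bond order.

Turn now to the substituted carbon at carbon path and ask the same question of its two new bonds. C6-C4 has made 23% of its change in bond order at the transition state of the substituted carbon at carbon path, and N2-C3 has made 25% of its change in bond order. And as a pair? On average the two forming bonds stand at 24% of their change in bond order.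

You have the bonds, and the heights come next. One convention applies from here on: unless something else is named, barriers are counted from the separated molecules and given in electronic energy, in the gas phase, at ωB97M-V/def2-TZVP//B3LYP-D3(BJ)/def2-SVP. How high, then, is each barrier? The barrier in electronic energy above the separated molecules at ωB97M-V/def2-TZVP//B3LYP-D3(BJ)/def2-SVP in the gas phase on the substituted carbon at nitrogen path, 3.0 kcal/mol, and that on the substituted carbon at carbon path, 3.0 kcal/mol, are about the same.

What gap do you get when you set the two paths against each other? The barrier in electronic energy above the separated molecules at ωB97M-V/def2-TZVP//B3LYP-D3(BJ)/def2-SVP in the gas phase of the substituted carbon at carbon path and that of the substituted carbon at nitrogen path lie 0.0 kcal/mol apart, which counts as about the same. Can you single out one path from that? The substituted carbon at carbon path and the substituted carbon at nitrogen path lie too close to name a winner.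

What about the two products, each with its own ring? The reaction energy in electronic energy between the separate, relaxed molecules of the two sides at ωB97M-V/def2-TZVP//B3LYP-D3(BJ)/def2-SVP in the gas phase on the substituted carbon at nitrogen path, -70.5 kcal/mol, and that on the substituted carbon at carbon path, -70.6 kcal/mol, are about the same.

Now go back to the transition states, and ask one question at a time. How far have the forming bonds come on each path, taken as a mean? The mean share of their change in bond order that the two forming bonds have made at the transition state of the substituted carbon at nitrogen path, 24%, and that at the transition state of the substituted carbon at carbon path, 24%, are about the same. How evenly do the two bonds of a path share the change? The synchronicity at the transition state of the substituted carbon at carbon path, 0.96, is larger than that at the transition state of the substituted carbon at nitrogen path, 0.78. Look closer at the substituted carbon at carbon path, and ask which of its two bonds has come further. At the transition state of the substituted carbon at carbon path, N2-C3 and C6-C4 are about equally far along. And where do the saddle points stand on the way from the separated molecules to the rings? The transition state is early in both paths.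

One more pair of numbers remains for you to set beside the barriers you already have, and you can read it for yourself. The barrier in electronic energy above the separated molecules at B3LYP-D3(BJ)/def2-SVP in the gas phase on the substituted carbon at nitrogen path, -2.2 kcal/mol, and that on the substituted carbon at carbon path, -2.7 kcal/mol, are about the same.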